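The forecaster's first thought on seeing the structures concerned charge: `C(c1ccc(Cl)c(Cl)c1)(=O)NCC#CC[N:2](CCC[CH2:9][Br:1])Cc1nc(ccc1)-n1nccc1>>C(C#CC[N+:2]1([CH2:9]CCC1)Cc1nc(-n2cccn2)ccc1)NC(=O)c1cc(Cl)c(cc1)Cl.[Br-:1]`

The change drawn is a displacement of bromide by an amine of the same chain, which closes a ring.

I read the atoms off myself. N2 is a tertiary amine nitrogen. C9 is the end of its four-carbon chain and carries Br1. N2-C9 forms. C9-Br1 breaks. The ring in the product has five members. In the product N2 carries a formal positive charge, and Br1 stands alone as bromide. I commit to that reading and go on to the reasoning.

The forecaster reasoned that the neutral reactant had to separate charge in the gas phase. It argued that this should make the barrier high. Then it weighed the ring. The forecaster reasoned that closing this ring had a favourable entropy. It expected little entropy loss at the transition state. It judged that the approach angle at C9 could not be fully linear. That should cost some energy. The forecaster thought the nitrogen a somewhat weaker nucleophile. It reasoned that the propargylic-type methylene and the pyridylmethyl group were mildly electron-withdrawing. The departing bromide should find help from the positive end of the forming ion pair. Nearby carbon-hydrogen bonds should help too. The amide hydrogen might add to that if the flexible arm folded back. The forecaster thought the large polarisable aromatic groups would hold charge as well. It balanced these effects and guessed a barrier somewhat below that of a simple amine and alkyl bromide reaction in the gas phase.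

The forecaster expected a late transition state with substantial ionic character. It reasoned that bromide had to carry much of a negative charge. C9-Br1 should therefore be well stretched. It expected N2-C9 to be fairly advanced. It argued that the late character and the tether would both bring the nitrogen close.

Now I turn to the calculation.

The origin of both geometries and energies is the neural network potential OrbMol v2.

The zero is the starting minimum, in gas-phase free energy (298 K and 1 atm, Grimme's treatment of low modes).

I take the height of the step now. The calculation puts it at a barrier of 27.3 kcal/mol. A single initial conformer lies behind the barrier.

The blind guess of 24.0 kcal/mol for the barrier proved 3.3 kcal/mol too low.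

Next comes a -1.8 kcal/mol reaction energy, between the path's two minima, where the products lie together as an ion pair.

Now I look at the transition state itself. Wiberg bond orders are those of GFN2-xTB. The structure there carries a bond order of 0.37 for N2-C9 at the saddle and a bond order of 0.51 for C9-Br1.

I take the breaking bond now. In the reactant I read C9-Br1 measuring 1.95 Å at the path's start. The saddle point has C9-Br1 at 2.55 Å in the transition state.

The guess of 2.60 Å for C9-Br1 was 0.05 Å too long.

One bond remains. The product has N2-C9 measuring 1.51 Å at the product end. The optimised saddle point has N2-C9 at 1.98 Å in the transition structure.

The guess of 2.05 Å for N2-C9 ended up 0.07 Å too long. The potential imitates ωB97M-V in def2-TZVPD.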